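In the step `[O:9]([c:8]1[cH:3][c:10](/C=C/c2occ(c(=O)c2)O)cc(O)c1)[C:4](C)([CH:2]=[CH2:7])C>>c1(=O)cc(occ1O)/C=C/[C:10]1=CC(=C[C:8]([C@H:3]1[CH2:7][CH:2]=[C:4](C)C)=[O:9])O`, the ether oxygen O9 links C8 of a benzene ring to C4, a carbon that bears two methyl groups and the vinyl group made up of C2 and C7. C3, the ring carbon next to C8, carries a hydrogen in the reactant. On its other side lies C10, which bears a vinylene link to a pyranone ring, and a hydroxyl group sits elsewhere on the benzene ring. In kind, the step is the Claisen rearrangement of an allyl aryl ether. One bond forms and one breaks: C7-C3 forms, and C4-O9 breaks. O9-C8 rises to a double bond, C2-C4 becomes double, and C7-C2 becomes single. The ring bonds C8-C3 and C10-C3 drop to single bonds, and in the product C3 carries a hydrogen and the new chain.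

The forecaster reasoned that the step would pay for dearomatising the ring. It expected the carbonyl group at C8 to offset that cost only partly. The forecaster argued that the two methyl groups on C4 would weaken the carbon-oxygen bond and stabilise developing positive and radical character there. It expected them to make the new double bond trisubstituted and to ease the barrier. The forecaster judged that the conjugated chain at C10 would help the dearomatisation. The forecaster assumed that the breaking of C4-O9 would run ahead of the making of C7-C3, all the more with a tertiary C4. It expected a stretched C4-O9 bond and a long C7-C3 contact at the saddle point.

Computed geometries show C4-O9 of length 1.45 Å at the path's start and C7-C3 measuring 1.57 Å at the end of the path. The computed saddle point has C7-C3 of length 2.18 Å and C4-O9 at 2.11 Å at the saddle point. On the forming bond, the guess of 2.50 Å for C7-C3 is 0.32 Å longer than the calculated value. The forecast of 2.35 Å for C4-O9 is 0.24 Å longer than the calculated value. How far have the bonds changed in that structure? Wiberg bond orders were taken from GFN2-xTB. The calculation assigns C7-C3 with a bond order of 0.34 at the transition state and C4-O9 with a bond order of 0.27. That structure also has O9-C8 with a bond order of 1.43 and C2-C4 with a bond order of 1.39.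

How high is the step? The source of the structures and energies is OrbMol v2, a neural network potential. Barriers count from the minimum at the start of the path, as gas-phase electronic energy, unless noted. The computation shows a barrier that comes to 31.8 kcal/mol. The blind guess of 30.0 kcal/mol for the barrier lies 1.8 kcal/mol under the calculated value. Next comes a 2.6 kcal/mol reaction energy between the two end minima. The path started from a single starting conformer. The potential was fitted to ωB97M-V in def2-TZVPD. To agree with DFT on steps of this kind, the energy of the saddle point was lowered by three tenths of a kcal/mol.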